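The reactant `C1O[C@H:1]2C[C@H:4]2[O:7]1` is a bicycle: a cyclopropane shares one edge, C1-C4, with a five-membered ring that holds two oxygen atoms parted by a methylene group. C1 and C4 each carry one of these oxygens and one hydrogen, and the third carbon of the small ring is a methylene group. The oxygen on C4 is O7, and the hydrogen on C4 is H4.

What must happen to reach `C1O[CH2:1]C[C-:4]=[O+:7]1`? The bond C1-C4 breaks, so the two rings merge into a single six-membered ring. The bond C4-H4 breaks and the bond C1-H4 forms, so the hydrogen passes from one carbon to its neighbour. C4 is left with two neighbours only, the ring methylene and O7, and the drawing gives it a negative formal charge beside a positive one on O7. The whole change is `C1O[C@H:1]2C[C@H:4]2[O:7]1>>C1O[CH2:1]C[C-:4]=[O+:7]1`.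

How would one think about this from the structures alone? The forecaster reasoned that making a carbon with two neighbours should cost much energy, even with an oxygen next to it to lend a lone pair. It reasoned that the reverse step, the closing of the small ring, should need only a small climb, so the forward barrier should sit somewhat above the product. From so costly a step the forecaster inferred that the transition state should look like the product. The forecaster thought the ring bond the weakest link and expected it to stretch before the hydrogen crosses to C1. It pictured the two motions as loosely coupled, so that the path would show a ring-opening part and then a hydrogen-migration part.

Two conventions come before any number. On energies, unless something else is named, an energy here is an electronic energy at B3LYP-D3(BJ)/def2-SVP in the gas phase, and a barrier is counted from the minimum at the reactant end of the path. On bonds, the bond orders are of Wiberg's kind, in the IAO basis.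

Where do the three atoms stand near the top of the climb? The thing to look at is H4 between its two carbons, and the ring bond beneath it: at 48% of the stretch of the path in which the bonds change the electronic energy at B3LYP-D3(BJ)/def2-SVP in the gas phase is 57.5 kcal/mol above the minimum at the reactant end of the path, with C1-H4 at 1.43 Å (bond order 0.33), C4-H4 at 1.31 Å (0.58), C1-C4 at 1.92 Å (0.51).

How high is the top itself? The saddle point gives a barrier in electronic energy above the minimum at the reactant end of the path at B3LYP-D3(BJ)/def2-SVP in the gas phase that comes to 59.0 kcal/mol. A single-point energy on the same geometry yields a barrier in electronic energy above the minimum at the reactant end of the path at ωB97M-V/def2-TZVP//B3LYP-D3(BJ)/def2-SVP in the gas phase that comes to 58.2 kcal/mol. Regarding this height, the blind forecast of 65.0 kcal/mol for the barrier in electronic energy above the minimum at the reactant end of the path at B3LYP-D3(BJ)/def2-SVP in the gas phase lies 6.0 kcal/mol over the calculated value.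

Where on the path does the saddle point lie? The transition state comes at 55% of the stretch of the path in which the bonds change. On its position, the blind forecast that the transition state would be late does not hold: judged by how far the bond changes have come, the transition state is central.

Do the ring bond and the new bond to hydrogen change one after the other? Each bond has a midpoint of its own: C1-C4 reaches half of its change at 49% of the stretch of the path in which the bonds change, and C1-H4 reaches half of its change at 55% of that stretch. As to the sequence, the blind forecast that C1-C4 would change before C1-H4 along the path has the numbers leaning in its favour: they put C1-C4 ahead, though not by enough on every measure for a firm call.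

What is the shape of the path as a whole? The forecast that the path would run in two stages does not hold: the path has a single stage.

What remains at the product end? Here the hydrogen and the distance between the two former ring partners are the things to inspect: at 97% of the stretch of the path in which the bonds change the electronic energy at B3LYP-D3(BJ)/def2-SVP in the gas phase is 43.6 kcal/mol above the minimum at the reactant end of the path, with C1-H4 at 1.11 Å (bond order 0.89), C4-H4 at 2.06 Å (0.04), C1-C4 at 2.14 Å (0.10).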